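At the reactant end of the path stands `C[C@@H]1O[C@H:4](C)[O:9][CH2:3]1`, a five-membered ring that holds two oxygen atoms and three carbon atoms, with every bond still as drawn. C4 lies between the two ring oxygens and bears a methyl group and the hydrogen H4. O9 links C4 to C3, a ring methylene carbon, and H3 is one of the hydrogens on C3. The whole change is written as `C[C@@H]1O[C@H:4](C)[O:9][CH2:3]1>>C[C@@H]1O[C:4](C)=[O+:9][CH-:3]1.[H][H]`.

Reading the two sides against each other gives the list of events. C4-H4 breaks. C3-H3 breaks. H3-H4 forms, and the two hydrogens leave as `[H][H]`. What remains is `C[C:4]1=[O+:9][CH-:3][C@H](C)O1`, drawn with a double bond between C4 and O9, a positive formal charge on O9 and a negative formal charge on C3. The reacting atoms H4, C4, O9, C3 and H3 form a ring of five atoms at the transition state.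

Three questions are open. How high is the climb? Where on the path does the transition state lie? Do the changes run in one stage or in several?

Two conventions are needed for what comes next: bond orders are Wiberg bond orders in the IAO basis, and what follows is electronic energy at B3LYP-D3(BJ)/def2-SVP in the gas phase wherever nothing else is named, with each barrier counted from the minimum at the reactant end of the path.

The place to begin is the start of the stretch, and the things to look at there are the gap between the two hydrogens and the two carbon-hydrogen bonds. The calculation gives this: 1% into the stretch of the path in which the bonds change, the electronic energy at B3LYP-D3(BJ)/def2-SVP in the gas phase stands at 26.7 kcal/mol above the minimum at the reactant end of the path; H3-H4 is 1.64 Å long (bond order 0.03), C3-H3 is 1.13 Å long (0.90), C4-H4 is 1.32 Å long (0.83).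

As for the course of the bond changes, along the path the bonds change in one stage. Each bond has its own midpoint. For the bond at the carbon between the two oxygens, C4-H4 is half changed at 35% of the stretch of the path in which the bonds change. For the bond at the methylene carbon, C3-H3 is half changed at 41% of that stretch, and for the new bond between the hydrogens, H3-H4 is half changed at 42% of that stretch.

The next question is the place of the saddle point. By the calculation, the transition state lies at 62% of that stretch, and judged by how far the bond changes have come, the transition state is late. One comparison among the changing bonds is settled there: at the transition state, C3-H3 and H3-H4 are about equally far along.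

The height of the climb can now be given. The path's own level yields an 81.0 kcal/mol barrier in electronic energy above the minimum at the reactant end of the path at B3LYP-D3(BJ)/def2-SVP in the gas phase. A single-point energy on the same geometries yields an 88.0 kcal/mol barrier in electronic energy above the minimum at the reactant end of the path at ωB97M-V/def2-TZVP//B3LYP-D3(BJ)/def2-SVP in the gas phase.

What remains is the far side of the saddle point. There the same three distances are worth reading again, with the energy beside them, as the hydrogen molecule separates from the two carbons: 77% into the stretch of the path in which the bonds change, the electronic energy at B3LYP-D3(BJ)/def2-SVP in the gas phase stands at 80.3 kcal/mol above the minimum at the reactant end of the path; H3-H4 is 0.82 Å long (bond order 0.81), C3-H3 is 1.88 Å long (0.17), C4-H4 is 2.21 Å long (0.09).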